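`CC(=O)c1ccc([C:8]2=[CH:2][CH2:3][O:7][C:6](=O)[CH2:4]2)cc1>>CC(=O)c1ccc([C:8]([CH:2]=[CH2:3])=[CH2:4])cc1.O=[C:6]=[O:7]`

`O=[C:6]1[CH2:4][CH:8]=[CH:2][CH2:3][O:7]1>>O=[C:6]=[O:7].[CH2:4]=[CH:8][CH:2]=[CH2:3]`

Taken from left to right as drawn, the one reaction is a retro-hetero-Diels-Alder loss of carbon dioxide from a 3,6-dihydro-2-pyranone to a diene and so is the other.

One group separates the two reactions: C8 carries a 4-acetylphenyl group in the 4-acetylphenyl member and a hydrogen atom in the hydrogen member. On the left-hand side of each member stands one molecule, a six-membered ring holding one ring oxygen atom and a carbonyl group. The ring atoms, in order, are C8, C2, C3, O7, C6 and C4, with C4 bonded to C8, and C6 carries the carbonyl oxygen. The right-hand side of each member holds two molecules: carbon dioxide, made up of C6, O7 and the carbonyl oxygen, and an open-chain diene with the carbon chain C4, C8, C2, C3. The bonds C4-C6 and C3-O7 are gone on the right-hand side. C4-C8, C2-C3 and O7-C6 each rise to a double bond, and C8-C2 drops to a single bond. The varied group stands directly on C8, an atom whose bonds change: on the left-hand side C8 is a ring atom doubly bonded to C2, and on the right-hand side it is an inner carbon of the diene, doubly bonded to C4. In the 4-acetylphenyl member a carbon of the benzene ring is bonded to C8. The acetyl group stands further off, on the benzene-ring carbon opposite that point of attachment.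

Either member's reaction energy is a difference between the separate, relaxed molecules of the two sides: right-hand side less left-hand side; only the medium changes; the reaction energies stay electronic and at B3LYP-D3(BJ)/def2-SVP; the four numbers rest on the structures optimised in the gas phase; lower means more negative or less positive, and a lower member is named only where the two differ by more than 1.0 kcal/mol. In the gas phase the 4-acetylphenyl member shows a reaction energy of 4.1 kcal/mol, the hydrogen member one of 1.4 kcal/mol, so that the hydrogen member lies 2.7 kcal/mol lower. Taken in a conductor-like polarizable continuum model of acetonitrile, the reaction energy is 8.5 kcal/mol in the 4-acetylphenyl member's case and 5.1 kcal/mol in the hydrogen member's, so that the hydrogen member lies 3.4 kcal/mol lower. Run the hydrogen member's reaction forwards and the 4-acetylphenyl member's backwards, on paper: the energy of that exchange is the hydrogen member's reaction energy less the 4-acetylphenyl member's. Between the gas phase and the conductor-like model of acetonitrile the shifts in reaction energy are +4.4 kcal/mol for the 4-acetylphenyl member, +3.7 kcal/mol for the hydrogen member; the difference reads -2.7 kcal/mol in the gas phase and -3.4 kcal/mol in the conductor-like model of acetonitrile and so changes by 0.7 kcal/mol. From 247 reactions of this class 300 pairs were formed and counted: 0.5 kcal/mol is the median size of a difference's change, 3.2 kcal/mol that of a reaction energy's shift; in eight pairs out of ten the change is 1.0 kcal/mol or less; ranking is possible in the gas phase for 215 pairs: in the conductor-like model of acetonitrile the ranking comes out the same in 198, opposite in 1, too close to call in 16; that count includes this pair. If a further pair from the class is to be judged, the difference in the conductor-like model of acetonitrile can be put equal to the one in the gas phase, a rule that is off by 1.0 kcal/mol or less eight times out of ten; the lower member stays the lower in 198 of 215 pairs that can be ranked; for a single reaction energy the median shift is 3.2 kcal/mol, two times the difference's 0.5 kcal/mol or more; the counts compare one setting with the other and give no verdict on the continuum model. For this pair the rule is off by 0.7 kcal/mol, a miss within the 1.0 kcal/mol that covers eight pairs in ten; the hydrogen member stays the lower member, in the gas phase and in the conductor-like model of acetonitrile.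

How often such an estimate holds was counted on some computed cases of the class; for further cases it may hold less often.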